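`[BH3-:4][NH3+:9].C[C:1](C(F)(F)F)=[O:5]>>[BH2:4][NH2:9].C[C@@H:1](C(F)(F)F)[OH:5]`

`[BH3-:4][NH3+:9].CC(C)[C:1](C)=[O:5]>>[BH2:4][NH2:9].CC(C)[C@@H:1](C)[OH:5]`

The pair shown is made of two reactions of a single class: each time, from left to right as drawn, a transfer of two hydrogens from an amine borane to a carbonyl group.

Both members have the same amine borane on the left-hand side, with H4 on boron B4 and H9 on nitrogen N9. Its partner on that side is in each case a ketone whose carbonyl group joins C1 to O5, with a methyl group on C1. The right-hand side of each member holds two molecules: one of B4 bonded to N9, each of these atoms with two hydrogens, and a secondary alcohol. Between the two sides, H9-O5 forms and H4-C1 forms, H9-N9 breaks and B4-H4 breaks, and C1-O5 drops to a single bond. One group separates the members: the trifluoromethyl member has a trifluoromethyl group where the isopropyl member has an isopropyl group. On both sides of each reaction that group sits directly on C1, one of the atoms whose bonds change; its own atoms take part in none of the drawn bond changes.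

Lower means further towards the negative; at 1.0 kcal/mol or less apart, two reaction energies are too close to call; the four reaction energies are electronic energies, computed for the gas phase; structures are not part of the comparison: reactants and products are those optimised at B3LYP-D3(BJ)/def2-SVP for both levels; either member's reaction energy is a difference between the separate, relaxed molecules of the two sides: right-hand side less left-hand side. The trifluoromethyl member has a reaction energy of -27.1 kcal/mol at B3LYP-D3(BJ)/def2-SVP, the isopropyl member one of -17.8 kcal/mol: a difference of 9.3 kcal/mol, and the trifluoromethyl member lies lower. For the reaction energy at ωB97M-V/def2-TZVP the calculation returns -28.9 kcal/mol for the trifluoromethyl member and -19.3 kcal/mol for the isopropyl member; the trifluoromethyl member's reaction energy is the lower of the two, by 9.6 kcal/mol. The difference, the isopropyl member's reaction energy less the trifluoromethyl member's, is itself a reaction energy: that of a formal exchange, the isopropyl member's reaction run forwards and the trifluoromethyl member's run backwards. Between B3LYP-D3(BJ)/def2-SVP and ωB97M-V/def2-TZVP the shifts in reaction energy are -1.8 kcal/mol for the trifluoromethyl member, -1.5 kcal/mol for the isopropyl member; the difference between the two changes by 0.3 kcal/mol, from +9.3 kcal/mol to +9.6 kcal/mol. Within the class (275 counted pairs from 255 reactions), signs aside, the median is 1.7 kcal/mol for a reaction energy's shift and 0.5 kcal/mol for a difference's change, and 1.3 kcal/mol bounds the change in eight pairs out of ten; ranking is possible at B3LYP-D3(BJ)/def2-SVP for 200 pairs: at ωB97M-V/def2-TZVP the ranking comes out the same in 185, opposite in none, too close to call in 15; this pair is one of the pairs counted for the class. For a pair of the class that was not counted, carry the difference at B3LYP-D3(BJ)/def2-SVP over unchanged; eight times out of ten the difference at ωB97M-V/def2-TZVP lies within 1.3 kcal/mol of that; the lower member stays the lower in 185 of 200 pairs that can be ranked; for a single reaction energy the median shift is 1.7 kcal/mol: at least twice a difference's 0.5 kcal/mol; the accuracy of either level is not what these counts test. This pair: a change of 0.3 kcal/mol in the difference, within the 1.3 kcal/mol that covers eight pairs in ten; and the trifluoromethyl member keeps the lower reaction energy from B3LYP-D3(BJ)/def2-SVP to ωB97M-V/def2-TZVP.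

How often such an estimate holds was counted on some computed cases of the class; for further cases it may hold less often.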